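Bonds to make and break in `O=C(C(F)(F)F)[C:10]1=[CH:4][CH2:11][CH2:12][CH:7]=[CH:8]1.C[C:13]#[C:1]C>>O=C(C(F)(F)F)[c:10]1[cH:4][cH:11][cH:12][cH:7][cH:8]1.C/[CH:13]=[CH:1]\C`: H11-C13 and H12-C1 form, H11-C11 and C12-H12 break. The step drawn here, read from left to right, is a transfer of two hydrogens from a cyclohexadiene to an alkyne, drawn as one step.

Left side, ring molecule first. `O=C([C:10]1=[CH:4][CH2:11][CH2:12][CH:7]=[CH:8]1)C(F)(F)F` is a six-membered carbon ring with two ring double bonds, C10-C4 and C7-C8. C10 carries a trifluoroacetyl group: a carbonyl carbon bound to the ring on one side and to a trifluoromethyl group on the other. C4, C7 and C8 each carry one hydrogen. C11 and C12 are neighbouring methylene carbons; H11 is one of the two hydrogens on C11, H12 one of the two on C12. The other reactant, `C[C:13]#[C:1]C`, is an alkyne with a methyl group on each of C13 and C1, and neither alkyne carbon carries a hydrogen.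

Right side. `O=C([c:10]1[cH:4][cH:11][cH:12][cH:7][cH:8]1)C(F)(F)F` is a ketone: a benzene ring with the trifluoroacetyl group on C10. With H11 and H12 gone, C11 and C12 each carry one hydrogen. C11-C12 gains double-bond character, as do C11-C4 and C12-C7; all three are drawn single on the left and are benzene-ring bonds on the right. C10-C4 and C7-C8, drawn double on the left, are benzene-ring bonds on the right too. C13-C1, triple in the alkyne, is a double bond in `C/[CH:13]=[CH:1]\C`, an alkene with one methyl and one hydrogen on each of C13 and C1. As drawn, the two methyl groups are cis, and H11 and H12 are cis to each other.

Reaction energies are differences between the separate, relaxed molecules of the two sides; the comparison is of electronic energies in the gas phase; the geometries come from B3LYP-D3(BJ)/def2-SVP and stay the same at both levels. The reaction energy of this step is -41.2 kcal/mol at M06-2X/def2-TZVP, -42.4 kcal/mol at ωB97M-V/def2-TZVP; the shift is -1.2 kcal/mol. Over 46 counted steps of this class, the same change of level shifts the reaction energy by -0.8 kcal/mol in the median, by -1.2 kcal/mol to -0.2 kcal/mol in eight of ten; this step is among those counted and lies at the lower end of that span. As to a further step of the class, the class's rule gives that step's reaction energy at ωB97M-V/def2-TZVP as the one at M06-2X/def2-TZVP less 0.8 kcal/mol, usually to within 0.6 kcal/mol, that span's farthest reach from its median; it is the shift's spread that the margin measures: how near either level comes to the true value is another matter; 0.6 kcal/mol of margin on a median of 0.8 kcal/mol is more than half: what carries to a further step is the direction of the shift more than its size. Worked on this step, -41.2 kcal/mol less 0.8 kcal/mol makes -42.0 kcal/mol, where ωB97M-V/def2-TZVP gives -42.4 kcal/mol, 0.4 kcal/mol away, inside the margin; taken over unchanged, the value at M06-2X/def2-TZVP would lie 1.2 kcal/mol from the one at ωB97M-V/def2-TZVP.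

How often such an estimate holds was counted on some computed cases of the class; for further cases it may hold less often.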